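Note to self: how far can the median barrier of a class stand in for the barrier of one reaction that belongs to it? I want one worked case to come back to, so here it is, starting from the drawings.

The partners are `NC(=O)O` and `C=CC`, and the product is `CC(CN)C(=O)O`. With labels the whole thing is `O=[C:3](O)[NH2:1].C[CH:2]=[CH2:6]>>C[CH:2]([C:3](=O)O)[CH2:6][NH2:1]`. In the first partner N1 is bonded to C3, and C3 also carries a doubly bonded oxygen and a hydroxyl group. In the second partner C2 bears a methyl group and is doubly bonded to the methylene end C6. In the product C3 sits on C2 and N1 sits on C6. Reading that off: C2-C3 forms, C6-N1 forms, C3-N1 breaks, and C2-C6 drops to a single bond. The four reacting atoms N1, C3, C2 and C6 make a ring of four atoms at the transition state.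

By what is this case grouped with others, and how many others are counted?

The class is defined by the bonds that form, break and change their bond order (C2-C3 and C6-N1 form, C3-N1 breaks, and C2-C6 changes its bond order), by two reactant molecules and by the RGD1 data set, computed anew at B3LYP-D3(BJ)/def2-SVP; nothing else is shared by rule. The numbers of the class are counted over 47 of the reactions of this class from the RGD1 data set that we have computed anew, each with a path of our own that joins its two ends.

Before using such a card I want to know how it does on its own entries. On conventions: barriers are counted from the complex of the two partners; unless something else is named they are given in electronic energy, in the gas phase, at ωB97M-V/def2-TZVP//B3LYP-D3(BJ)/def2-SVP. The test over the counted reactions gives a mean absolute error of 7.3 kcal/mol for the card's own estimate of the barrier in electronic energy (the median of the other members), each member left out in turn. I keep that number next to whatever estimate comes below.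

Now the anchor itself. The card has a median barrier of the class of 56.5 kcal/mol in electronic energy above the complex of the two partners. Toward the bottom of the spread stands a 10th-percentile barrier of the class of 45.6 kcal/mol. For the energy change across the path the card has a median reaction energy of the class of -6.9 kcal/mol in electronic energy.

How high does the card then put this particular reaction? For the barrier, the class card's estimate of 56.4 kcal/mol for the barrier in electronic energy above the complex of the two partners at ωB97M-V/def2-TZVP//B3LYP-D3(BJ)/def2-SVP in the gas phase, made without this reaction, came out 6.5 kcal/mol too low.

The saddle point of this reaction itself comes with a 62.9 kcal/mol barrier in electronic energy above the complex of the two partners at ωB97M-V/def2-TZVP//B3LYP-D3(BJ)/def2-SVP in the gas phase. The two ends of its path are separated by a reaction energy of -7.0 kcal/mol in electronic energy between the minima at the two ends of the path at ωB97M-V/def2-TZVP//B3LYP-D3(BJ)/def2-SVP in the gas phase.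

Lengths next, same routine: card, estimate, own value. Among the counted saddle points I find a median C2-C3 length of 1.78 Å at the transition states of the class, with a 90th-percentile C2-C3 length of 2.14 Å at the upper end. The breaking bond has a median C3-N1 length of 1.54 Å.

For the carbon-carbon bond of this reaction, the class card's estimate of 1.78 Å for C2-C3 at the transition state, made without this reaction, came out 0.17 Å too short. For the carbon-nitrogen bond that forms, the class card's estimate of 2.02 Å for C6-N1 at the transition state, made without this reaction, came out 0.07 Å too long. For the one that breaks, the class card's estimate of 1.54 Å for C3-N1 at the transition state, made without this reaction, came out 0.01 Å too long.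

The optimised saddle point has 1.95 Å for C2-C3 and 1.95 Å for C6-N1 and 1.53 Å for C3-N1 at the transition state. Within the ring, C3-N1 at the transition state, 1.53 Å, is shorter than C6-N1, 1.95 Å.

Where on the path does this geometry lie, and which bond has moved further? For that I need one definition: bond orders are Wiberg bond orders in the IAO basis, at B3LYP-D3(BJ)/def2-SVP. As to position, this is a central transition state. Of the two bonds at C3, C2-C3 is further along than C3-N1 at the transition state.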